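The reactant end of this path holds two partners, and the whole change is drawn here: `C/[N+:4]([CH2-:6])=[CH:5]/[C:9](C)=O.C/[CH:8]=[CH:3]\OC(F)(F)F>>C[N:4]1[CH2:6][C@@H:3](OC(F)(F)F)[C@@H:8](C)[C@H:5]1[C:9](C)=O`. As drawn, from left to right, this step is a 1,3-dipolar cycloaddition of an azomethine ylide to an alkene.

The dipole, `[CH2-:6]/[N+:4](C)=[CH:5]\[C:9](C)=O`, is a chain of three atoms: C6, N4 and C5. N4 carries the formal positive charge and a methyl group. C6 is a methylene end with the formal negative charge, joined to N4 by a single bond, and C5 is joined to N4 by a double bond. C5 also holds one hydrogen and the carbonyl carbon C9, which in turn bears a methyl group and the carbonyl oxygen. The alkene, `C/[CH:8]=[CH:3]\OC(F)(F)F`, has its double bond between C8 and C3. C8 bears a methyl group and one hydrogen. C3 bears one hydrogen and an oxygen atom that links it to a trifluoromethyl group.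

Two bonds form in this step: C5-C8 and C6-C3. C8-C3 drops to a single bond, and so does N4-C5. C5 is joined to C8 and C6 to C3, so a ring closes through N4. The product as drawn, `C[C:9](=O)[C@@H:5]1[C@H:8](C)[C@H:3](OC(F)(F)F)[CH2:6][N:4]1C`, is a saturated five-membered ring with one nitrogen atom in it. The ring runs from N4 through C5, C8, C3 and C6 and back to N4. N4 keeps its methyl group, C5 its carbonyl group, C8 its methyl group and C3 its oxygen substituent, and the formal charges of the dipole are gone. Three ring carbons, C5, C8 and C3, are stereocentres as drawn.

The atoms to watch are thus C5 and C8 on one side, C6 and C3 on the other. Energies and bond orders now take over from the drawing. Unless something else is named, an energy here is an electronic energy at B3LYP-D3(BJ)/def2-SVP in the gas phase and a barrier is counted from the complex of the two partners. The bond orders are of Wiberg's kind, in the IAO basis. How far apart do these atom pairs stand near the start of the stretch in which the bonds change? The point at 3% of the stretch of the path in which the bonds change has an electronic energy at B3LYP-D3(BJ)/def2-SVP in the gas phase of 6.6 kcal/mol above the complex of the two partners, with 2.96 Å for C5-C8 (bond order 0.05), 2.69 Å for C6-C3 (0.07).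

Where does the transition state lie on this path? The transition state lies at 39% of the stretch of the path in which the bonds change. How high is the barrier there? The calculation finds a barrier of 12.2 kcal/mol at B3LYP-D3(BJ)/def2-SVP in the gas phase, in electronic energy, above the complex of the two partners, and beside it a barrier of 14.5 kcal/mol at ωB97M-V/def2-TZVP//B3LYP-D3(BJ)/def2-SVP in the gas phase, in electronic energy, above the complex of the two partners. How far have the two forming bonds come at that saddle point? The two forming bonds have made 32% of their change in bond order at the transition state, on average: by that measure (under 40% early, over 60% late) it is early; where it lies on the way, in per cent of the stretch, is another measure. This transition state has the exo shape, and it is s-cis at the carbonyl group on C5. The path has a single stage.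

How do C5-C8 and C6-C3 stand near the close of the stretch? The point at 98% of the stretch of the path in which the bonds change has an electronic energy at B3LYP-D3(BJ)/def2-SVP in the gas phase of 25.4 kcal/mol below the complex of the two partners, with 1.76 Å for C5-C8 (bond order 0.86), 1.55 Å for C6-C3 (0.96). The path goes on beyond the point at 98% of that stretch: the energy there is still 10.9 kcal/mol above the minimum at the product end of the path. The step as a whole has a -36.3 kcal/mol reaction energy at B3LYP-D3(BJ)/def2-SVP in the gas phase, in electronic energy, between the minima at the two ends of the path. With the geometries unchanged, a better level, ωB97M-V/def2-TZVP, gives this step a reaction energy of -44.9 kcal/mol.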